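Student: How high is the barrier of this cycloaddition, and from where is it counted?

Tutor: Let us start with the drawn structures. The furan `CC[c:4]1[cH:8][cH:3][cH:7]o1` carries an ethyl group on C4, next to the ring oxygen, while C7 on the other side of that oxygen bears only hydrogen. In `[CH2:6]=[CH:2]C(N)=O` the amide group sits on C2, and C6 is a plain methylene end. The bonds C4-C2 and C7-C6 form, and the product `CC[C@:4]12[CH:8]=[CH:3][C@H:7]([CH2:6][C@@H:2]1C(N)=O)O2` keeps the oxygen as a bridge between C4 and C7. At the transition state the reacting atoms make a ring of six, the approach is endo, and the amide carbonyl group is s-cis to the reacting C2-C6 double bond.

From the structures alone, the forecaster reasoned that the furan gives up the stabilisation of its planar ring. It reasoned that this loss should make the step release less energy than an ordinary cyclic diene would. The same loss was expected to push the barrier upward. The forecaster judged the amide to be a moderate acceptor, and it thought the endo, s-cis arrangement should take a small amount off the barrier again.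

Before any energy, a convention: unless something else is named, an energy here is an electronic energy at ωB97M-V/def2-TZVP on geometries from B3LYP-D3(BJ)/def2-SVP in the gas phase, and a barrier is counted from the separated molecules. With that zero the saddle point has a barrier in electronic energy above the separated molecules at ωB97M-V/def2-TZVP//B3LYP-D3(BJ)/def2-SVP in the gas phase that comes to 16.5 kcal/mol. The blind forecast of 21.5 kcal/mol for the barrier in electronic energy above the separated molecules at ωB97M-V/def2-TZVP//B3LYP-D3(BJ)/def2-SVP in the gas phase lies 5.0 kcal/mol over the calculated value. The product side comes next, with a reaction energy in electronic energy between the separate, relaxed molecules of the two sides at ωB97M-V/def2-TZVP//B3LYP-D3(BJ)/def2-SVP in the gas phase that comes to -15.0 kcal/mol. On that quantity, the blind forecast of -14.0 kcal/mol for the reaction energy in electronic energy between the separate, relaxed molecules of the two sides at ωB97M-V/def2-TZVP//B3LYP-D3(BJ)/def2-SVP in the gas phase lies 1.0 kcal/mol over the calculated value and counts as a hit.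

Now the starting point of the count. The two partners can meet in a complex, and from there the same saddle point has a barrier in electronic energy above the complex of the two partners at ωB97M-V/def2-TZVP//B3LYP-D3(BJ)/def2-SVP in the gas phase that comes to 20.8 kcal/mol. At the level of the geometries, counted from the complex of the two partners the barrier in electronic energy at B3LYP-D3(BJ)/def2-SVP in the gas phase is 6.2 kcal/mol higher than counted from the separated molecules. The depth of the complex is no sharp number here: in a double-zeta basis close partners borrow each other's basis functions, and that lowers both the complex and the transition state by a few kcal/mol against the separated molecules.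

Then the level of theory, with the structures kept as they are: on the geometries optimised at B3LYP-D3(BJ)/def2-SVP, the saddle point's and those of the minima on both sides, the barrier in electronic energy above the separated molecules in the gas phase comes to 12.7 kcal/mol at B3LYP-D3(BJ)/def2-SVP, 9.2 kcal/mol at PBE0-D3(BJ)/def2-SVP, 16.6 kcal/mol at ωB97X-D/6-311+G(d,p) and 16.5 kcal/mol at ωB97M-V/def2-TZVP. Two shifts can be named one by one. Set against B3LYP-D3(BJ)/def2-SVP, PBE0-D3(BJ)/def2-SVP//B3LYP-D3(BJ)/def2-SVP lowers the barrier, counted from the separated molecules, by 3.5 kcal/mol, both in electronic energy in the gas phase. Set against B3LYP-D3(BJ)/def2-SVP, ωB97X-D/6-311+G(d,p)//B3LYP-D3(BJ)/def2-SVP raises the barrier, counted from the separated molecules, by 3.8 kcal/mol, both in electronic energy in the gas phase.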